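Notes to self on a forecast made blind. The forecaster could see the drawn structures, the list of bonds that change, the method and the question asked. It could see no energy, no length and no bond order from the calculation.

The reaction as drawn is `[CH2:5]=[N+:7]=[N-:9].C[C:1](C)=[CH:6]C=O>>C[C:1]1(C)[N:9]=[N:7][CH2:5][C@@H:6]1C=O`. For naming, partner A is `[CH2:5]=[N+:7]=[N-:9]`, which bears C5, N7 and N9, and partner B is `C[C:1](C)=[CH:6]C=O`, which bears C1 and C6. C5-C6 forms and N9-C1 forms, which gives a five-membered ring in the product `C[C:1]1(C)[N:9]=[N:7][CH2:5][C@@H:6]1C=O`. C1 carries the two methyl groups and C6 carries the aldehyde group. The path treated is the one with the aldehyde's carbonyl group s-trans to the reacting C1-C6 double bond.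

Now the forecaster's reasoning. The forecaster reasoned that the aldehyde group should make the double bond more receptive to the carbon end of the three-atom partner. It thought that the two methyl groups on C1 would work against this, and that the nitrogen end would be the weaker attacker at a carbon already carrying so much. The barrier was expected to stand above that of an unsubstituted enal, and the forecaster thought that uniting two molecules would add an entropy cost in free energy. For the geometry, the forecaster argued that C5-C6 should be the electronically driven bond (a mistaken premise, since the aldehyde group makes C1, not C6, the electrophilic end of the double bond) and would be the shorter of the two at the saddle point. N9-C1 was expected to trail it at a longer distance. The forecaster judged that long distances on one side and a strong reshuffling of charge on the other should put the transition state in the middle of the path.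

On to the computed geometry, where the reacting atoms make a ring of five atoms. The optimised saddle point has a C5-C6 distance of 2.26 Å at the transition state. The forecast of 2.20 Å for C5-C6 came out 0.06 Å too short, which counts as a hit. The other closing contact shows an N9-C1 distance of 2.18 Å. For this nitrogen-carbon contact: the forecast of 2.45 Å for N9-C1 came out 0.27 Å too long. For reference, the product end of the path has a C5-C6 distance of 1.53 Å at the product end of the path and an N9-C1 distance of 1.50 Å.

Next, how far the bonding has come. A convention to fix here: by bond order is meant the Wiberg bond order in the IAO basis, by charge the IAO charge, at B3LYP-D3(BJ)/def2-SVP. In these terms C5-C6 stands at 33% of its change in bond order at the transition state, and N9-C1 stands at 35% of its change in bond order. The calculation also finds that along the path N9-C1 and C5-C6 change together, with a synchronicity of 0.97 at the transition state. As to where the saddle point lies, the blind forecast that the transition state would be central does not hold: the saddle point is early.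

Finally the energies. Convention for everything below: energies are given in free energy (harmonic, 1 atm) at ωB97M-V/def2-TZVP//B3LYP-D3(BJ)/def2-SVP in the gas phase, unless something else is named, and a barrier is counted from the separated molecules. Splitting the electronic barrier into parts, it takes 21.1 kcal/mol of electronic energy to distort partner A into its transition-state shape at B3LYP-D3(BJ)/def2-SVP in the gas phase. The other molecule needs 9.3 kcal/mol of electronic energy to distort partner B into its transition-state shape at B3LYP-D3(BJ)/def2-SVP in the gas phase. Against these stands an electronic interaction energy of -16.6 kcal/mol between the two distorted partners at the transition state at B3LYP-D3(BJ)/def2-SVP in the gas phase. The ring closure comes with a reaction energy of -18.9 kcal/mol in free energy (harmonic, 1 atm) between the separate, relaxed molecules of the two sides at ωB97M-V/def2-TZVP//B3LYP-D3(BJ)/def2-SVP in the gas phase. The climb itself comes out as a barrier of 29.5 kcal/mol in free energy (harmonic, 1 atm) above the separated molecules at ωB97M-V/def2-TZVP//B3LYP-D3(BJ)/def2-SVP in the gas phase. On that height, the blind forecast of 29.0 kcal/mol for the barrier in free energy (harmonic, 1 atm) above the separated molecules at ωB97M-V/def2-TZVP//B3LYP-D3(BJ)/def2-SVP in the gas phase came out 0.5 kcal/mol too low, which counts as a hit.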